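Notes to self on this closure. The forecaster could see the structures, the bonds that change, the level and the medium, and it could see no number of the calculation.

The reaction as drawn: `CCC(=O)c1ccc(/[N:4]=[CH:1]/[C:5](C)=[N+:7]=[N-:6])cc1>>CCC(=O)c1ccc(-[n:4]2[cH:1][c:5](C)[n:7][n:6]2)cc1`. As drawn, from left to right, this step is a ring closure of an alpha-diazoimine to a 1,2,3-triazole.

Reading the drawing first. N4 carries the benzene ring, and the propanoyl group stands para to it on that ring. N4 is double-bonded to C1, and C1 is joined to C5. C5 bears the methyl group and the diazo unit, with N7 in the middle and N6 at the end. One new bond is drawn: N4-N6 forms. The product has a five-membered ring with three nitrogens in a row, the aryl group on one end of that row and the methyl group on a ring carbon.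

The forecaster reasoned that the lone pair of N4 would attack N6. It argued that the end nitrogen of a diazo group should be easy to attack. It thought that the ketone on the aryl ring would pull on that lone pair and raise the barrier a little. It assumed that the lone pair would already face the right way, so that the closure could start directly. The forecaster judged that the easy attack would count for more than the pull of the ketone. It expected a strongly exothermic closure. It pictured the forming N4-N6 distance at the saddle point as lying between the contact in the reactant and the finished bond. It judged the transition state to be central all the same, since the forming bond would have to shorten a long way before the new ring paid back any energy.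

Now to the calculation. The level is ωB97M-V/def2-TZVP//B3LYP-D3(BJ)/def2-SVP in the gas phase and the energies are given in electronic energy, unless something else is named; a barrier is counted from the minimum at the reactant end of the path. The saddle point on this path has a single imaginary frequency of 164i cm-1, and the path has a single stage. The step as a whole comes with a -25.2 kcal/mol reaction energy in electronic energy between the minima at the two ends of the path at ωB97M-V/def2-TZVP//B3LYP-D3(BJ)/def2-SVP in the gas phase. Getting over the saddle point takes a barrier in electronic energy above the minimum at the reactant end of the path at ωB97M-V/def2-TZVP//B3LYP-D3(BJ)/def2-SVP in the gas phase that comes to 9.1 kcal/mol. The blind forecast of 16.0 kcal/mol for the barrier in electronic energy above the minimum at the reactant end of the path at ωB97M-V/def2-TZVP//B3LYP-D3(BJ)/def2-SVP in the gas phase was 6.9 kcal/mol too high.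

Next, the new bond itself. The path ends with N4-N6 at 1.35 Å at the product end of the path, and the transition state has N4-N6 at 2.29 Å at the transition state. The forecast of 2.05 Å for N4-N6 was 0.24 Å too short.

Then the electrons. By bond order is meant the Wiberg bond order in the IAO basis, by charge the IAO charge, at B3LYP-D3(BJ)/def2-SVP. For the nitrogen carrying the aryl ring, the calculation has N4 with a charge of -0.31 e at the reactant end of the path and N4 with a charge of -0.27 e at the transition state. On the diazo unit it has N6 with a charge of -0.07 e at the reactant end of the path and N6 with a charge of -0.03 e at the transition state.

How far have the bonds come at the saddle point? N4-N6 has made 20% of its change in bond order, with an N4-N6 bond order of 0.29. Around the rest of the ring the optimised structure has a C1-C5 bond order of 1.24, an N4-C1 bond order of 1.61 and an N7-N6 bond order of 2.24. On the look of the transition state, the blind forecast that the transition state would be central does not hold: the saddle point is early.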